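`C[C:2]([O:6][C@@H:1](c1ccco1)[CH:4]=[CH2:3])=[CH2:5]>>C[C:2](=[O:6])[CH2:5][CH2:3]/[CH:4]=[CH:1]\c1ccco1`

`COC(OC)[C@@H:1]([CH:4]=[CH2:3])[O:6][C:2](C)=[CH2:5]>>COC(OC)/[CH:1]=[CH:4]\[CH2:3][CH2:5][C:2](C)=[O:6]`

Taken from left to right as drawn, the one reaction is a Claisen-type [3,3]-sigmatropic rearrangement of an allyl vinyl or allyl aryl ether, sulfide or amine and so is the other.

One swap separates the two structures: the 2-furyl member carries a 2-furyl ring on C1, and the dimethoxymethyl member carries a dimethoxymethyl group on that carbon. The labels work for both reactions, so I can tell the drawing once.

Left-hand side of each: an ether. O6 links C1 to C2, C1 is bonded to C4, C4 has a double bond to the terminal C3, and C2 has a double bond to the terminal C5.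

Right-hand side of each: an open-chain ketone with O6 as the carbonyl oxygen on C2. The chain runs C2, C5, C3, C4, C1, with a carbon-carbon double bond at its far end.

Bond changes, for both: C5-C3 forms, a new bond that joins the two terminal carbons, and O6-C1 breaks. C2-O6 rises to a double bond, and so does C1-C4. C5-C2 drops to a single bond, and so does C4-C3.

Now the changed group. On the left-hand side it sits directly on C1, the carbon that holds O6. On the right-hand side it sits directly on C1 again, which is now one end of the C1-C4 double bond.

The reaction energies compared come from the single level B3LYP-D3(BJ)/def2-SVP, for the gas phase; reactants and products keep the structures optimised at B3LYP-D3(BJ)/def2-SVP, where their harmonic frequencies are computed as well; right-hand side less left-hand side, taken between the reactant and the product, each at its lowest located minimum: that is either member's reaction energy; which member has the lower, that is the more negative, reaction energy is said only for differences above 1.0 kcal/mol; in the free energies the temperature is 298.15 K and each molecule is an ideal gas at 1 atm.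

The 2-furyl member's reaction energy in electronic energy amounts to -27.0 kcal/mol, the dimethoxymethyl member's to -19.3 kcal/mol: a difference of 7.7 kcal/mol, and the 2-furyl member lies lower.

Taken in free energy, the reaction energy is -27.2 kcal/mol in the 2-furyl member's case and -18.3 kcal/mol in the dimethoxymethyl member's; the 2-furyl member's reaction energy is the lower of the two, by 8.9 kcal/mol.

The difference, the dimethoxymethyl member's reaction energy less the 2-furyl member's, is itself a reaction energy: that of a formal exchange, the dimethoxymethyl member's reaction run forwards and the 2-furyl member's run backwards.

The step from electronic energy to free energy changes the reaction energy of the 2-furyl member by -0.2 kcal/mol and that of the dimethoxymethyl member by +1.0 kcal/mol; the difference was +7.7 kcal/mol and becomes +8.9 kcal/mol: a change of 1.2 kcal/mol.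

Within the class (1,477 counted pairs from 1,515 reactions), one reaction energy shifts by 0.7 kcal/mol and a pair's difference by 0.6 kcal/mol (median sizes); in eight pairs out of ten the difference changes by 1.2 kcal/mol at most; ranking is possible in electronic energy for 1,083 pairs: in free energy the ranking comes out the same in 939, opposite in none, too close to call in 144; that count includes this pair.

On a further pair from this class, the difference in electronic energy is kept as the estimate in free energy, with 1.2 kcal/mol either way covering eight cases out of ten; in 939 of the 1,083 ranked pairs the lower member stays the same; single reaction energies are shifted more, but less than twice as much: 0.7 kcal/mol against 0.6 kcal/mol in the median; the counts compare one setting with the other and give no verdict on the harmonic treatment.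

Held against that rule, this pair's difference changes by 1.2 kcal/mol, within the rule's 1.2 kcal/mol; the ranking is the same both times: the 2-furyl member lies lower in electronic energy and in free energy.

How often such an estimate holds was counted on some computed cases of the class; for further cases it may hold less often.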